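`CC[N+:4](=[CH2:9])[O-:1].C[C:2](C1OCCO1)=[CH2:7]`

To make: C9-C7 and O1-C2, the two new bonds of `CC[N+:4](=[CH2:9])[O-:1].C[C:2](C1OCCO1)=[CH2:7]>>CC[N:4]1[CH2:9][CH2:7][C@:2](C)(C2OCCO2)[O:1]1`. To break: none outright, as drawn. C9-N4 drops to a single bond, and C7-C2 drops to a single bond. The step drawn here, read from left to right, is a 1,3-dipolar cycloaddition of a nitrone to an alkene.

One side is the nitrone `CC[N+:4](=[CH2:9])[O-:1]`. C9 is a methylene end, double-bonded to N4. N4 carries the formal plus charge, an ethyl group and O1, and O1 carries the formal minus charge. So the chain that reacts runs C9, N4, O1, with C9 and O1 as its two ends.

The other side is the alkene `C[C:2](C1OCCO1)=[CH2:7]`. C7 is again a methylene end, double-bonded to C2. C2 is the substituted end: it carries a methyl group and a five-membered ring with two oxygens in it, joined to C2 through the ring carbon that lies between those two oxygens. Those ring oxygens carry no label, and no bond to them changes as drawn.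

The pairing as drawn: methylene end C9 goes to methylene end C7, and O1 goes to the substituted carbon C2. In the drawn product `CC[N:4]1[CH2:9][CH2:7][C@:2](C)(C2OCCO2)[O:1]1` the new ring runs N4, C9, C7, C2, O1 and back to N4, five atoms in all, with N4 still holding the ethyl group. C2 now has four different neighbours: O1, C7, the methyl group and the carbon of the other ring.

Conventions for the numbers: energies are given in electronic energy at B3LYP-D3(BJ)/def2-SVP in the gas phase and a barrier is counted from the complex of the two partners, unless something else is named. Bond orders are Wiberg bond orders in the IAO basis and charges are IAO charges. Along the path the bonds change in one stage. The calculated transition state is endo, with the methyl group as reference, and its reacting atoms form a ring of five.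

Now the atoms to watch: C9 and C7, and also O1 and C2. 2% of the way along the stretch of the path in which the bonds change, the electronic energy at B3LYP-D3(BJ)/def2-SVP in the gas phase lies 4.9 kcal/mol above the complex of the two partners; C9-C7 measures 2.78 Å (bond order 0.05), O1-C2 measures 2.56 Å (0.05).

Where does the transition state lie? 48% of the stretch of the path in which the bonds change lies before the transition state. Early or late is judged here by the bond orders: on average the two forming bonds have come 37% of their way at the transition state (early under 40%, late over 60%), which makes it early; the place on the way, in per cent of the stretch, is a second measure.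

How high is the barrier? The climb comes out as a barrier that comes to 13.8 kcal/mol above the complex of the two partners, in electronic energy at B3LYP-D3(BJ)/def2-SVP in the gas phase. Beside it stands a barrier that comes to 17.5 kcal/mol above the complex of the two partners, in electronic energy at ωB97M-V/def2-TZVP//B3LYP-D3(BJ)/def2-SVP in the gas phase.

Back to the same atoms: C9 and C7, O1 and C2 again. 50% of the way along the stretch of the path in which the bonds change, the electronic energy at B3LYP-D3(BJ)/def2-SVP in the gas phase lies 13.8 kcal/mol above the complex of the two partners; C9-C7 measures 2.14 Å (bond order 0.43), O1-C2 measures 2.14 Å (0.32). At 50% of that stretch the path is not yet at its end: the energy there lies 38.9 kcal/mol above the minimum at the product end of the path. The calculation finds a -25.1 kcal/mol reaction energy between the minima at the two ends of the path, in electronic energy at B3LYP-D3(BJ)/def2-SVP in the gas phase.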